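`C[C:7]1=[C:9](c2cccc(F)c2)[C@@H:6]2CC[C@H:5]1[C:8]2=[O:2]>>C[C:7]1=[CH:5]CC[CH:6]=[C:9]1c1cccc(F)c1.[C-:8]#[O+:2]`

`C[C:7]1=[C:9](Br)[C@H:6]2CC[C@@H:5]1[C:8]2=[O:2]>>C[C:7]1=[CH:5]CC[CH:6]=[C:9]1Br.[C-:8]#[O+:2]`

The two reactions drawn here belong to one class: read from left to right, each is a cheletropic loss of carbon monoxide from a cyclic ketone to a diene.

The single change between the two structures is the group on C9: the 3-fluorophenyl member carries a 3-fluorophenyl group there, and the bromo member carries a bromine atom. The carbon skeleton around it is the same in both. Each reactant is a bicyclic ketone. Its six-membered ring runs through C5, C7, C9 and C6, then through two methylene carbons back to C5. The carbonyl carbon C8, double-bonded to O2, bridges that ring from C5 to C6, which makes C5 and C6 the bridgeheads. C7 and C9 share the ring double bond, and C7 bears a methyl group.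

Two bonds break, C6-C8 and C5-C8, both of them to the bridging carbon, and no new bond forms between separate atoms. In the drawing, C6-C9 rises to a double bond, C7-C5 rises to a double bond, C8-O2 rises to a triple bond, and C9-C7 drops to a single bond.

The changed group stands on C9, which is bonded directly to C6, one end of a breaking bond. C9 is also an end of both C6-C9 and C9-C7. C8 and O2 leave as carbon monoxide. The other product is the six-membered ring with its double bonds at C6-C9 and C7-C5, the methyl group on C7 and the varied group on C9.

The numbers compared are electronic energies in the gas phase; both levels use one set of geometries, optimised at B3LYP-D3(BJ)/def2-SVP; either member's barrier starts from the reactant at its lowest located minimum; no lower barrier is named where the two lie within 1.0 kcal/mol.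

The barriers at B3LYP/def2-SVP are 37.5 kcal/mol for the 3-fluorophenyl member and 36.3 kcal/mol for the bromo member: the bromo member has the lower barrier, by 1.2 kcal/mol.

At B3LYP-D3(BJ)/def2-SVP, the 3-fluorophenyl member has a barrier of 36.5 kcal/mol and the bromo member one of 35.6 kcal/mol; at 0.9 kcal/mol apart the two are too close to call.

The change from B3LYP/def2-SVP to B3LYP-D3(BJ)/def2-SVP moves the 3-fluorophenyl member's barrier by -1.0 kcal/mol and the bromo member's by -0.7 kcal/mol; the gap, the bromo member's barrier less the 3-fluorophenyl member's, goes from -1.2 kcal/mol to -0.9 kcal/mol: a move of 0.3 kcal/mol.

Taking the counted pairs of the class together, 320 pairs of 264 reactions, a single barrier moves by a median of 1.0 kcal/mol, the gap of a pair by a median of 0.3 kcal/mol, signs left aside; eight of ten gaps stay within 0.6 kcal/mol; 129 of the pairs have a gap that is called at B3LYP/def2-SVP: at B3LYP-D3(BJ)/def2-SVP the order is kept in 110 of these, turned round in none and too close to call in 19; this pair is among those counted.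

When a further pair of the class is taken up, the gap at B3LYP/def2-SVP carries over to B3LYP-D3(BJ)/def2-SVP as it is, within 0.6 kcal/mol in eight cases of ten; against a gap's 0.3 kcal/mol, a barrier's own median move is 1.0 kcal/mol: twice as much or more; these numbers are on the change of level alone, not on how true either level is.

For this pair the gap's move is 0.3 kcal/mol: within the 0.6 kcal/mol that covers eight cases of ten; and the order that is called at B3LYP/def2-SVP cannot be called at B3LYP-D3(BJ)/def2-SVP.

How often such an estimate holds was counted on some computed cases of the class; for further cases it may hold less often.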